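What happens to the atoms in this step, and how high is its barrier?

Here is the reaction as drawn: `C=CC[N+:3](=[CH2:5])[O-:1].[CH:8]#[CH:6]>>C=CC[N:3]1[CH2:5][CH:8]=[CH:6][O:1]1`. As drawn, from left to right, this step is a 1,3-dipolar cycloaddition of a nitrone to an alkyne.

Start with what sits at the reacting atoms. In the nitrone, N3 carries an allyl group and a positive formal charge; it is double-bonded to C5, a methylene end with two hydrogens, and single-bonded to O1, which carries a negative formal charge. The other molecule is acetylene, whose C8 and C6 are joined by a triple bond and carry one hydrogen each. Two bonds form, C5-C8 and O1-C6. C5-N3 drops to a single bond and C8-C6 drops to a double bond. The product has no formal charges and contains a five-membered ring of N3, C5, C8, C6 and O1.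

Barriers are heights above the separated molecules; the level is B3LYP-D3(BJ)/def2-SVP throughout, and the kind of energy is electronic; a solvent model enters by single points alone, on the geometries optimised in the gas phase. From the gas phase to a conductor-like polarizable continuum model of toluene this step's barrier goes from 8.3 kcal/mol to 10.1 kcal/mol, and the shift is +1.8 kcal/mol. Looking at all 474 counted steps of this class, this change of medium moves the barrier by +2.1 kcal/mol in the median; +1.3 kcal/mol to +2.7 kcal/mol covers eight of ten steps; this step is one of the counted; it lies within that span. Where a further step of this class comes in, the class's rule gives that step's barrier in the conductor-like model of toluene as the one in the gas phase plus 2.1 kcal/mol, the margin being 0.8 kcal/mol (so far does the span reach from its median); the margin speaks of the shift alone and leaves open whether the continuum model is right. Carried out on this step, the rule gives 8.3 kcal/mol plus 2.1 kcal/mol, that is 10.4 kcal/mol; computed in the conductor-like model of toluene, the barrier is 10.1 kcal/mol; the gap, 0.3 kcal/mol, lies inside the margin; without the 2.1 kcal/mol of the rule the gap is 1.8 kcal/mol.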